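Where does the spin go in this reaction: `c1cc(c(O)cc1/[CH:6]=[CH:1]/[C:9](c1cc(OC)c(OC)c(c1)OC)=[CH2:2])OC.[N:5](C)(C)[CH2:4]>>O(c1c(cc(cc1OC)[C:9](/[CH:1]=[CH:6]/c1cc(O)c(OC)cc1)[CH2:2][CH2:4][N:5](C)C)OC)C`? The forecaster reasoned that the spin would move onto C9 once C4 had bonded to C2. It expected the spin to spread through the C1-C6 alkene into both aryl rings.

The change drawn is an addition of a carbon radical to the methylene end of a vinyl arene. In the substrate C2 is a methylene carbon doubly bonded to C9. C9 bears the trimethoxyphenyl ring and is joined to C1. C1 is doubly bonded to C6, which carries a ring with a hydroxy and a methoxy group. In the dimethylaminomethyl radical C4 is bonded to N5, and N5 carries two methyl groups. The one bond drawn as forming is C2-C4.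

The forecaster reasoned that the product radical would be both allylic and benzylic, which should make the step strongly exothermic. The attacking radical should be nucleophilic, since the nitrogen lone pair would donate into the singly occupied orbital. The forecaster judged polar assistance to be modest because the electron-rich aryl rings would make the acceptor less electrophilic. It expected the open terminal methylene and the stabilisation of the product radical to lower the barrier. The stabilisation given up by the attacking radical should keep the barrier from vanishing.

The forecaster assumed that the two partners would first be bound by contact between the radical and the aromatic rings. It reasoned that some of this binding would be given up as the radical reached the terminal carbon, so the barrier should exceed the one from separated species. Free-energy corrections between the two associated states should be small, though the more rigid transition state would add a little. The forecaster expected an early transition state because the step should be strongly downhill. It pictured C2-C4 as long there and the attacking carbon as only slightly pyramidalised. It thought that the strong exothermicity would stretch the forming bond somewhat. The forecaster concluded with one figure for the barrier and one for C2-C4.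

The energies and structures were taken from a neural network potential named OrbMol v2. Counting starts at the partners' complex, in gas-phase free energy (low modes treated after Grimme, 1 atm and 298 K). The addition of C4 to C2 carries a 6.8 kcal/mol barrier. The blind forecast of 6.0 kcal/mol for the barrier proved 0.8 kcal/mol too low. This step has a -23.7 kcal/mol reaction energy, from the first minimum to the last. Just one starting conformer and arrangement of the partners was followed.

Now the geometry. Along the chain from C2 to C6 stand a C2-C9 distance of 1.34 Å at the reactant end, a C9-C1 distance of 1.47 Å at the reactant end and a C1-C6 distance of 1.33 Å at the reactant end. The amine side shows N5-C4 measuring 1.38 Å at the reactant end of the path. The same chain then has C2-C9 at 1.51 Å at the product end of the path, a C9-C1 distance of 1.38 Å at the product end of the path and a C1-C6 distance of 1.39 Å at the path's product end. Its amine counterpart is an N5-C4 distance of 1.45 Å at the path's end, and the new bond shows C2-C4 of length 1.55 Å at the product end of the path.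

Between these two pictures lies the saddle point. The chain there has C2-C9 measuring 1.37 Å at the saddle, a C9-C1 distance of 1.45 Å in the transition state and a C1-C6 distance of 1.34 Å at the transition state. The amine side has an N5-C4 length of 1.37 Å in the transition structure. The bond under construction shows C2-C4 of length 2.38 Å at the saddle point. The guess of 2.40 Å for C2-C4 lay 0.02 Å too long. The potential imitates ωB97M-V in def2-TZVPD.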